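`CC[S:5][O:1][CH2:8][C:4]#[C:2]c1ccccc1`

C2-S5 has to be made and C8-O1 has to be broken in this reaction: `CC[S:5][O:1][CH2:8][C:4]#[C:2]c1ccccc1>>CC[S@@:5](=[O:1])[C:2](c1ccccc1)=[C:4]=[CH2:8]`.

As drawn, from left to right, this step is a [2,3]-sigmatropic rearrangement of a propargylic sulfenate to an allenyl sulfoxide.

What is the molecule on the left? It is `CC[S:5][O:1][CH2:8][C:4]#[C:2]c1ccccc1`. S5 carries an ethyl group and is joined by a single bond to O1. O1 is bonded to the methylene carbon C8, and C8 is attached to C4, one end of a triple bond. The other end of that triple bond, C2, carries a phenyl group. S5, O1, C8, C4 and C2 make an open chain of five atoms.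

What is the molecule on the right? It is `[CH2:8]=[C:4]=[C:2](c1ccccc1)[S@:5](=[O:1])CC`. S5 carries the ethyl group, O1 and C2, and it is drawn with a defined configuration. C2 carries the phenyl group and is double-bonded to C4. C4 is double-bonded to C8, a terminal methylene carbon with two hydrogens.

What becomes of the bonds along the chain? O1-S5 rises to a double bond, and O1 has S5 as its only partner in the product. C4-C8 rises to a double bond. C2-C4, drawn triple in the reactant, is drawn double in the product.

Both levels are run on one set of geometries, from B3LYP-D3(BJ)/def2-SVP; all energies are electronic energies in the gas phase; each reaction energy is taken between the reactant and the product, each at its lowest located minimum.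

This step's reaction energy reads 6.4 kcal/mol at B3LYP-D3(BJ)/def2-SVP and -5.3 kcal/mol at B3LYP-D3(BJ)/def2-TZVP; that is a shift of -11.7 kcal/mol; the reaction energy's sign turns between the two levels.

Among the 89 steps counted for this class, the shift has a median of -11.8 kcal/mol, eight of ten from -12.8 kcal/mol to -11.3 kcal/mol; this step, one of those counted, lies inside that span.

For a further step of this class, the class's rule gives that step's reaction energy at B3LYP-D3(BJ)/def2-TZVP as the one at B3LYP-D3(BJ)/def2-SVP less 11.8 kcal/mol, allowing 1.0 kcal/mol (how far that span reaches from its median); that margin is on the change of level alone.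

For this step the rule yields 6.4 kcal/mol less 11.8 kcal/mol, that is -5.4 kcal/mol; at B3LYP-D3(BJ)/def2-TZVP the calculation gives -5.3 kcal/mol; the two values lie 0.1 kcal/mol apart, inside the margin.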